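Look first at what is drawn. Both reactants are four-membered rings with one double bond, and both carry an aryl ring on the same carbon: `Oc1ccc([C@H:8]2[CH:1]=[CH:4][CH2:3]2)cc1` and `Fc1c(F)c(F)c([C@@H:8]2[CH:1]=[CH:4][CH2:3]2)c(F)c1F`. The ring carbon with the aryl group is C8, joined to C1 and to C3. C1 and C4 share the double bond, and C3 is the methylene carbon. The step is a ring opening: `Oc1ccc([C@H:8]2[CH:1]=[CH:4][CH2:3]2)cc1>>Oc1ccc(/[CH:8]=[CH:1]/[CH:4]=[CH2:3])cc1`. C8-C3 breaks. C8-C1 rises to a double bond, C4-C3 rises to a double bond, and C1-C4 drops to a single bond. The open chain has the aryl group at one end, and the new double bond at C8 is drawn trans in both products.

One thing differs between the members. The 4-hydroxyphenyl member has a hydroxyl group para to C8 on the aryl ring, and the pentafluorophenyl member has fluorine on all five free ring positions. The varied group stands directly on C8, an atom of the bond that breaks.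

From the structures one would expect C8 to carry partial radical and partial cationic character at the transition state. The forecaster reasoned that a ring able to donate into that developing orbital would help the transition state more than the reactant. The para hydroxyl should push electron density through its ring onto C8. The pentafluorophenyl group was thought to be a poor donor whose inductive pull would work against the cationic part. Its two ortho fluorines should also twist the ring and weaken conjugation. The forecaster concluded that the 4-hydroxyphenyl member would have the lower barrier, and the forecaster judged that the gap would be small but clear.

Energies are given in electronic energy at ωB97M-V/def2-TZVP//B3LYP-D3(BJ)/def2-SVP in the gas phase, unless something else is named, and a barrier is counted from the reactant at its lowest located minimum. On the direction of the effect, the blind forecast that the 4-hydroxyphenyl member would have the lower barrier holds: the barrier in electronic energy above the reactant at its lowest located minimum at ωB97M-V/def2-TZVP//B3LYP-D3(BJ)/def2-SVP in the gas phase for the pentafluorophenyl member, 32.1 kcal/mol, is higher than that for the 4-hydroxyphenyl member, 30.6 kcal/mol. The blind forecast of 1.5 kcal/mol for the gap by which the 4-hydroxyphenyl member would lie below the other, both barriers taken in electronic energy above the reactant at its lowest located minimum at ωB97M-V/def2-TZVP//B3LYP-D3(BJ)/def2-SVP in the gas phase, came out exactly right, which counts as a hit. Read from one member to the other, the barrier in electronic energy above the reactant at its lowest located minimum at ωB97M-V/def2-TZVP//B3LYP-D3(BJ)/def2-SVP in the gas phase of the 4-hydroxyphenyl member lies 1.5 kcal/mol below that of the pentafluorophenyl member.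

Now the transition states. The group stands on C8. The next bond to ask about is C8-C3. In the optimised structures, C8-C3 at the transition state of the pentafluorophenyl member, 2.14 Å, and that bond at the transition state of the 4-hydroxyphenyl member, 2.15 Å, are about the same. Bond orders are Wiberg bond orders in the IAO basis, at B3LYP-D3(BJ)/def2-SVP. Placing each saddle point along its path, the transition state is central in both members.

Next comes the end of the step, the open chains with their trans double bond. The reaction energy in electronic energy between the separate, relaxed molecules of the two sides at ωB97M-V/def2-TZVP//B3LYP-D3(BJ)/def2-SVP in the gas phase for the pentafluorophenyl member, -11.7 kcal/mol, and that for the 4-hydroxyphenyl member, -12.2 kcal/mol, are about the same. A final pair of numbers comes from the geometry level itself: the barrier in electronic energy above the reactant at its lowest located minimum at B3LYP-D3(BJ)/def2-SVP in the gas phase for the 4-hydroxyphenyl member, 26.5 kcal/mol, is lower than that for the pentafluorophenyl member, 28.2 kcal/mol.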